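Read the drawn step `CS[C:5](=[S:6])[O:2][c:8]1ccccc1-c1ccc(Br)cc1>>CS[C:5]([S:6][c:8]1ccccc1-c1ccc(Br)cc1)=[O:2]` from C5 outward. On the left side, C5 has three neighbours: the sulfur of a methylthio group, S6 through a double bond, and O2 through a single bond. O2 in turn is bonded to C8, a carbon of a six-membered benzene ring. The ring carbon next to C8 bears a second benzene ring, and this second ring carries a bromine opposite its link to the first.

On the right side, the same atoms are joined differently. S6 now sits between C5 and C8, and O2 is bonded to C5 alone. So C8-S6 forms and C8-O2 breaks. O2-C5 rises to a double bond, and C5-S6 drops to a single bond. C5 keeps its three neighbours on both sides of the arrow, and the methylthio group stays on it. The two benzene rings stay joined to each other, and the bromine stays on its ring.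

As drawn, from left to right, this step is a 1,3 shift of an aryl group from oxygen to sulfur in O-aryl thiono compounds.

The level is B3LYP-D3(BJ)/def2-SVP in the gas phase, the energies are given in electronic energy and a barrier is counted from the minimum at the reactant end of the path, unless something else is named. By bond order is meant the Wiberg bond order in the IAO basis.

C8 is the atom to watch, with S6 and O2 as its two partners. Where do these two atoms stand relative to C8 near the start of the stretch in which the bonds change? 3% into the stretch of the path in which the bonds change, the electronic energy at B3LYP-D3(BJ)/def2-SVP in the gas phase stands at 18.1 kcal/mol above the minimum at the reactant end of the path; C8-S6 is 2.61 Å long (bond order 0.06), C8-O2 is 1.48 Å long (0.88).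

Along the path the bonds change in one stage. Where on the way of C8 from O2 to S6 does the transition state lie? The transition state is reached at 49% of the stretch of the path in which the bonds change. And how far have the bond changes come at that point? Judged by how far the bond changes have come at the transition state, 54% on average (under 40% early, over 60% late), the transition state is central; the per cent of the stretch says where it lies on the way, which is another measure.

How high is the barrier that C8 has to pass on its way from O2 to S6? The calculation gives a barrier that comes to 40.8 kcal/mol above the minimum at the reactant end of the path, in electronic energy at B3LYP-D3(BJ)/def2-SVP in the gas phase. Beside it stands a barrier that comes to 42.5 kcal/mol above the minimum at the reactant end of the path, in electronic energy at ωB97M-V/def2-TZVP//B3LYP-D3(BJ)/def2-SVP in the gas phase.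

What do C8-S6 and C8-O2 look like at the far side of the stretch? 99% into the stretch of the path in which the bonds change, the electronic energy at B3LYP-D3(BJ)/def2-SVP in the gas phase stands at 14.1 kcal/mol above the minimum at the reactant end of the path; C8-S6 is 1.98 Å long (bond order 0.94), C8-O2 is 2.29 Å long (0.03).

The path goes on beyond the point at 99% of that stretch: the energy there is still 25.8 kcal/mol above the minimum at the product end of the path. The step has a -11.7 kcal/mol reaction energy between the minima at the two ends of the path, in electronic energy at B3LYP-D3(BJ)/def2-SVP in the gas phase.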